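I start with the drawing: `CC(C)/[C:6]([C:2](C)=[O:9])=[C:7](\C)[CH3:8]>>CC(C)/[C:6](=[C:2](\C)[OH:9])[C:7](C)=[CH2:8]`. C2 carries a methyl group and the carbonyl oxygen O9. C2 is bonded to C6, and C6 carries an isopropyl group. C6 is double-bonded to C7. C7 carries two methyl groups, and one of them is C8, the carbon that holds H8. So the reacting chain runs C8, C7, C6, C2, O9. I commit to the bookkeeping. H8-O9 forms. H8-C8 breaks. C8-C7 rises to a double bond, C7-C6 drops to a single bond, C6-C2 rises to a double bond, and C2-O9 drops to a single bond.

The step drawn here, read from left to right, is a [1,5] sigmatropic shift of hydrogen from a methyl group, cis to the carbonyl group, to the oxygen of an enone or enal, giving a dienol.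

Before any number, I want the forecaster's line of thought. The forecaster reasoned that no charges would be created along the way. It expected the barrier to depend on the cost of partly breaking a strong carbon-hydrogen bond. It also expected a constrained path for H8 on its way to O9. The forecaster argued that turning a ketone into an enol would cost energy. It reasoned that conjugation in the dienol would recover only part of that cost.

Now I need an energy. What follows is electronic energy at ωB97M-V/def2-TZVP on geometries from B3LYP-D3(BJ)/def2-SVP in the gas phase, with each barrier counted from the reactant at its lowest located minimum, wherever nothing else is named. How high is the saddle point? The calculation gives a 32.5 kcal/mol barrier at ωB97M-V/def2-TZVP//B3LYP-D3(BJ)/def2-SVP in the gas phase, in electronic energy, above the reactant at its lowest located minimum. The blind forecast of 37.0 kcal/mol for the barrier in electronic energy above the reactant at its lowest located minimum at ωB97M-V/def2-TZVP//B3LYP-D3(BJ)/def2-SVP in the gas phase was 4.5 kcal/mol too high.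

That figure is bare electronic energy. I add one term at a time. With vibrations at their zero point I write down a 30.0 kcal/mol barrier at ωB97M-V/def2-TZVP//B3LYP-D3(BJ)/def2-SVP in the gas phase, in electronic energy with zero-point energy, above the reactant at its lowest located minimum.

The enthalpy of activation is the heat content of the saddle point minus that of the reactant, with vibrational and thermal motion included. For this step I note a 29.3 kcal/mol barrier at ωB97M-V/def2-TZVP//B3LYP-D3(BJ)/def2-SVP in the gas phase, in enthalpy, above the reactant at its lowest located minimum.

Free energy is next, and I record a 31.0 kcal/mol barrier at ωB97M-V/def2-TZVP//B3LYP-D3(BJ)/def2-SVP in the gas phase, in free energy (harmonic, 1 atm), above the reactant at its lowest located minimum. Then I treat the low modes differently, and I record a 30.7 kcal/mol barrier at ωB97M-V/def2-TZVP//B3LYP-D3(BJ)/def2-SVP in the gas phase, in free energy (low modes after Grimme, 1 atm), above the reactant at its lowest located minimum. The standard state is my last switch. It leaves me with a 31.0 kcal/mol barrier at ωB97M-V/def2-TZVP//B3LYP-D3(BJ)/def2-SVP in the gas phase, in free energy (harmonic, 1 M), above the reactant at its lowest located minimum and a 30.7 kcal/mol barrier at ωB97M-V/def2-TZVP//B3LYP-D3(BJ)/def2-SVP in the gas phase, in free energy (low modes after Grimme, 1 M), above the reactant at its lowest located minimum.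

Now I keep the structures and change the method. Level after level on the same structures (the saddle point and the minima on both sides, from B3LYP-D3(BJ)/def2-SVP), the barrier in electronic energy above the reactant at its lowest located minimum in the gas phase reads 28.2 kcal/mol at B3LYP-D3(BJ)/def2-SVP, 31.9 kcal/mol at B3LYP/6-31G(d), 31.8 kcal/mol at B3LYP-D3(BJ)/6-31G(d), 32.3 kcal/mol at M06-2X/6-311+G(d,p) and 32.5 kcal/mol at ωB97M-V/def2-TZVP. I set each one against the level of the geometry. From B3LYP-D3(BJ)/def2-SVP to B3LYP/6-31G(d)//B3LYP-D3(BJ)/def2-SVP the barrier, counted from the reactant at its lowest located minimum, rises by 3.7 kcal/mol; both barriers are in electronic energy in the gas phase. Next, from B3LYP-D3(BJ)/def2-SVP to B3LYP-D3(BJ)/6-31G(d)//B3LYP-D3(BJ)/def2-SVP the barrier, counted from the reactant at its lowest located minimum, rises by 3.6 kcal/mol; both barriers are in electronic energy in the gas phase. One more comparison remains: from B3LYP-D3(BJ)/def2-SVP to M06-2X/6-311+G(d,p)//B3LYP-D3(BJ)/def2-SVP the barrier, counted from the reactant at its lowest located minimum, rises by 4.1 kcal/mol; both barriers are in electronic energy in the gas phase.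

Solvent comes after that. Going from the gas phase to a conductor-like polarizable continuum model of acetonitrile at B3LYP-D3(BJ)/def2-SVP, in electronic energy, raises the barrier, counted from the reactant at its lowest located minimum, by 1.1 kcal/mol. A further check comes next: going from the gas phase to the SMD (solvation model based on density) continuum model of acetonitrile at B3LYP-D3(BJ)/def2-SVP, in electronic energy, raises the barrier, counted from the reactant at its lowest located minimum, by 1.2 kcal/mol. Then I change the medium. Going from the gas phase to a conductor-like polarizable continuum model of toluene at B3LYP-D3(BJ)/def2-SVP, in electronic energy, moves the barrier, counted from the reactant at its lowest located minimum, by 0.6 kcal/mol: the two values count as about the same. Once more, going from the gas phase to the SMD (solvation model based on density) continuum model of toluene at B3LYP-D3(BJ)/def2-SVP, in electronic energy, moves the barrier, counted from the reactant at its lowest located minimum, by 0.8 kcal/mol: the two values count as about the same.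

Where does the step lead? The path ends at a 6.7 kcal/mol reaction energy at ωB97M-V/def2-TZVP//B3LYP-D3(BJ)/def2-SVP in the gas phase, in electronic energy, between the minima at the two ends of the path. The geometry's own level gives a 7.8 kcal/mol reaction energy at B3LYP-D3(BJ)/def2-SVP in the gas phase, in electronic energy, between the minima at the two ends of the path. I also write down a 9.3 kcal/mol reaction energy at ωB97M-V/def2-TZVP//B3LYP-D3(BJ)/def2-SVP in the gas phase, in electronic energy, between the reactant and the product, each at its lowest located minimum. The blind forecast of 10.0 kcal/mol for the reaction energy in electronic energy between the reactant and the product, each at its lowest located minimum at ωB97M-V/def2-TZVP//B3LYP-D3(BJ)/def2-SVP in the gas phase was 0.7 kcal/mol too high, which counts as a hit.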